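The forecaster pictured `FC(F)(F)O[B:2](OC(F)(F)F)[C@@H:5]1[CH:9]=[CH:4][CH:8]=[CH:1]1>>FC(F)(F)O[B:2](OC(F)(F)F)[C@H:9]1[CH:5]=[CH:1][CH:8]=[CH:4]1` as a boron that would step from C5 to the adjacent ring carbon C9, while the ring's double bonds would move along by one position. Let us read the drawing on the board before anything else. B2 carries two trifluoromethoxy groups and stands on C5 on the left, on C9 on the right. Both sides show a ring of five carbons. B2-C5 breaks and B2-C9 forms. C5-C1 and C4-C8 each rise to a double bond, while C9-C4 and C8-C1 each drop to a single bond.

As drawn, from left to right, this step is a [1,5]-sigmatropic shift of a boryl group around a cyclopentadiene ring.

The molecules on the two sides of this step are the same, though atoms have changed places: the step is degenerate.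

The forecaster reasoned that the empty p orbital on boron would make the migration easy. In the forecaster's view the boron would sit over the C5-C9 edge, and its vacant orbital would overlap with the pentadienyl-like pi system developing in the ring. The forecaster argued that the group would travel across the ring face with no anion or cation needing to form. The two trifluoromethoxy groups should pull electron density from their oxygens, and those oxygens should then donate less into boron than ordinary alkoxy oxygens would. That should keep the boron fairly Lewis acidic and should strengthen the bridging contact, which would lower the barrier. The forecaster concluded that all this should come down to one figure for the barrier. The forecaster reasoned from symmetry that the transition state should sit midway between the two ends, with boron bridging C5 and C9 equally. The two partial bonds should be equal and stretched beyond a normal boron-carbon single bond, and the position should be central.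

Now we turn to the calculation. Energies are given in electronic energy at B3LYP-D3(BJ)/def2-SVP in the gas phase, unless something else is named, and a barrier is counted from the reactant at its lowest located minimum. We begin with the two ends of the step, which come out with a reaction energy in electronic energy between the separate, relaxed molecules of the two sides at B3LYP-D3(BJ)/def2-SVP in the gas phase that comes to 0.0 kcal/mol. Next we ask how high the saddle stands, and the calculation gives a 9.9 kcal/mol barrier in electronic energy above the reactant at its lowest located minimum at B3LYP-D3(BJ)/def2-SVP in the gas phase. The blind forecast of 12.0 kcal/mol for the barrier in electronic energy above the reactant at its lowest located minimum at B3LYP-D3(BJ)/def2-SVP in the gas phase was 2.1 kcal/mol too high.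

Let us draw the saddle point itself, starting from the bond that breaks. The optimised path opens with B2-C5 at 1.58 Å at the reactant end of the path. The saddle point has B2-C5 at 1.71 Å at the transition state. The forecast of 1.83 Å for B2-C5 was 0.12 Å too long, which counts as a hit. Now the bond that forms, where we write B2-C9 at 1.77 Å. The forecast of 1.83 Å for B2-C9 was 0.06 Å too long, which counts as a hit. B2-C9 at the transition state, 1.77 Å, is longer than B2-C5, 1.71 Å. On the product side of the board we put B2-C9 at 1.58 Å at the product end of the path.

Lengths alone leave our sketch bare, so we add electrons to it. By bond order is meant the Wiberg bond order in the IAO basis, by charge the IAO charge. Around the ring we find a bond order of 1.24 for C5-C1 at the transition state and a bond order of 1.42 for C4-C8. The other two ring bonds on our list show a bond order of 1.30 for C9-C4 and a bond order of 1.48 for C8-C1. For the atoms, boron carries 0.54 e on B2 at the reactant end of the path and then 0.50 e on B2 at the transition state. The carbon that gives up the boron has -0.28 e on C5 at the reactant end of the path and then -0.23 e on C5 at the transition state. The carbon that receives it has -0.15 e on C9 at the reactant end of the path and then -0.21 e on C9 at the transition state.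

How far have the two bonds to boron come? At the saddle we see a bond order of 0.53 for B2-C9 and a bond order of 0.60 for B2-C5. B2-C9 stands at 53% of its change in bond order, and B2-C5 stands at 38% of its change in bond order. At the transition state, B2-C9 is further along than B2-C5. On average the two forming and breaking bonds stand at 45% of their change in bond order at the transition state, and the calculation has a synchronicity of 0.83 at the transition state. Along the path the bonds change in one stage. The blind forecast that the transition state would be central holds: the transition state is central.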